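Stand with me at the reactant end of the path, where every bond is still as drawn. The molecule is `C=C(C)/[CH:3]=[CH:8]/[CH:6]=[CH:9]\[CH:4]=[CH2:5]`, an open chain. Trace it with a finger: C3 is double-bonded to C8, C8 is single-bonded to C6, C6 is double-bonded to C9, C9 is single-bonded to C4, and C4 is double-bonded to the terminal methylene carbon C5. On C3 hangs an isopropenyl group, which has no part in the list of changing bonds.

Now look at the product, `C=C(C)[C@H:3]1[CH2:5][CH:4]=[CH:9][CH:6]=[CH:8]1`. What has happened? The two ends of the labelled chain are joined, so a ring of six carbon atoms has closed. The bond C5-C3 forms. Around it the double bonds shift by one place. C5-C4 drops to a single bond. C9-C6 drops to a single bond. C8-C3 drops to a single bond. In exchange, C4-C9 rises to a double bond, and C6-C8 rises to a double bond. C3 now carries four different neighbours, and the isopropenyl group is still attached to it.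

Those are the structures. What do they leave open? How distant are C5 and C3 where the bond changes set in, and what is the energy there? Where on the path does the transition state lie? How high is the barrier?

You need two conventions in hand for the walk. On the energies: what follows is electronic energy at B3LYP-D3(BJ)/def2-SVP in the gas phase wherever nothing else is named, with each barrier counted from the minimum at the reactant end of the path. On the bonding: by bond order is meant the Wiberg bond order in the IAO basis.

Begin where the stretch of bond changes opens, and keep your eye on the two chain ends. There, 1% into the stretch of the path in which the bonds change, the electronic energy at B3LYP-D3(BJ)/def2-SVP in the gas phase stands at 9.0 kcal/mol above the minimum at the reactant end of the path; C5-C3 is 2.78 Å long (bond order 0.07).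

What do you watch next? The same pair of atoms, C5 and C3, and with them the energy. The question is where the top of the profile stands. In the calculation, the transition state lies at 46% of the stretch of the path in which the bonds change. How is that position to be judged? By the bonds themselves: judged by how far the bond changes have come, the transition state is early.

Step on to a point beyond the top and look once more at the gap between the chain ends. Here, 51% into the stretch of the path in which the bonds change, the electronic energy at B3LYP-D3(BJ)/def2-SVP in the gas phase stands at 17.4 kcal/mol above the minimum at the reactant end of the path; C5-C3 is 2.23 Å long (bond order 0.47). And where does the new bond reach its midpoint? The computed bond orders say that C5-C3 is half changed at 53% of the stretch of the path in which the bonds change.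

Is there any pause or second phase along the way? On this the answer is short: the path runs in one stage.

That leaves the height of the climb. For the path you have just walked, the calculation yields a 17.7 kcal/mol barrier in electronic energy above the minimum at the reactant end of the path at B3LYP-D3(BJ)/def2-SVP in the gas phase. Energies taken on the same geometries with the second method yield a 20.6 kcal/mol barrier in electronic energy above the minimum at the reactant end of the path at ωB97M-V/def2-TZVP//B3LYP-D3(BJ)/def2-SVP in the gas phase.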